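Take the drawing: `c1(-c2ccoc2)cc(c2nc(C(N3CC(=O)N(CC3)c3ccccc3)=O)[c:6](n2c1)[Cl:7])C(F)(F)F.C[NH:8]C>>c1(-c2cocc2)cn2c(c(C(F)(F)F)c1)nc([c:6]2[NH+:8](C)C)C(N1CC(N(CC1)c1ccccc1)=O)=O.[Cl-:7]`. C6 sits in the five-membered ring of the fused system and carries Cl7. One neighbour of C6 is the ring nitrogen shared with the six-membered ring, and the other is the ring carbon that bears the amide carbonyl. The trifluoromethyl group and the furan ring stand on the six-membered ring, away from C6. On the other side of the reaction, N8 of the dimethylamine carries two methyl groups and one hydrogen. No base is drawn, and on the right N8 keeps that hydrogen and bears a formal positive charge, beside a chloride ion. C6-N8 forms and C6-Cl7 breaks. The step is an attack by a neutral amine on a chlorine-bearing heteroaryl carbon.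

How high is the barrier for this step? Does its value change with the kind of energy quoted? And from which zero is it counted? All the figures here belong to one saddle point.

To put numbers on these questions, values are gas-phase electronic energy, counted from the isolated molecules, unless noted. The neural network potential OrbMol v2 gave the geometries and energies. For the bare count, the computation returns a barrier of 17.8 kcal/mol, in electronic energy, above the separated molecules. The path was traced from a single initial conformer.

Now the kind of energy. The treatment of low modes after Grimme places each vibration's entropy between that of a harmonic oscillator and that of a free rotor, the softer the vibration the closer to the rotor, while zero-point energy and enthalpy stay harmonic. The barrier measured from the separated molecules rises by 14.0 kcal/mol when free energy (low modes treated after Grimme, at 298 K and 1 atm) replaces electronic energy. In free energy this step has a barrier of 31.8 kcal/mol, in free energy, above the isolated molecules.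

Next, the zero. Two molecules offer two places to count from, one with the partners apart and one with them side by side. The electronic barrier is 8.4 kcal/mol higher from the partners' complex than from the separated molecules. The step then shows a barrier of 26.2 kcal/mol, in electronic energy, above the two partners' complex. In free energy the figure is a barrier of 28.0 kcal/mol, in free energy, above the complex of both partners.

Where does the step lead? The step carries a reaction energy of 1.7 kcal/mol, in electronic energy, between the path's two minima, with the products together as an ion pair (counted from the reactants' complex, not from the separate molecules). The potential imitates ωB97M-V with def2-TZVPD. The energy of the saddle point was lowered by three tenths of a kcal/mol, a correction fitted to DFT on steps of this kind. A hydrogen bond that is not drawn joins a hydrogen on nitrogen of the dimethylamine to a carbonyl oxygen of the substrate at the saddle point and at the end.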